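`C[N:3](N)[C:4](C)(C)[C:5](=O)[OH:7]`

Let us start with the bonds. Two bonds have to be made, N3-C5 and C4-O7, and both are new bonds. Two have to go: C5-O7 breaks and C4-N3 breaks. Look at what that means in `C[N:3](N)[C:4](C)(C)[C:5](=O)[OH:7]`. N3, which carries a methyl group and an amino group, sits on C4, the carbon with two methyl groups. C4 is joined to C5, the carbonyl carbon of the acid group, and C5 holds the hydroxyl oxygen O7. In `C[N:3](N)[C:5](=O)[C:4](C)(C)[OH:7]` the two neighbours have swapped their substituents: N3 now sits on C5 and O7, still with its hydrogen, sits on C4. The C4 to C5 link itself stays as drawn on both sides.

What do the reacting atoms look like at the saddle point? N3, C4, C5 and O7 form a ring of four atoms there. The saddle point and the minima on both sides of it were optimised at B3LYP-D3(BJ)/def2-SVP, and each of the other levels is a single point on those structures.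

Now you can ask the questions that matter for today. How high is the barrier for this double swap? What does each of the other levels give for it? And where does the product minimum lie against the reactant minimum?

A word on the convention before any energy: unless something else is named, an energy here is an electronic energy at B3LYP-D3(BJ)/def2-SVP in the gas phase, and a barrier is counted from the minimum at the reactant end of the path.

Take the barrier, level by level. With the saddle point and the minima on both sides kept as optimised at B3LYP-D3(BJ)/def2-SVP, the barrier in electronic energy above the minimum at the reactant end of the path in the gas phase comes to 74.7 kcal/mol at B3LYP-D3(BJ)/def2-SVP, 73.5 kcal/mol at B3LYP/def2-SVP, 78.8 kcal/mol at M06-2X/def2-TZVP and 76.5 kcal/mol at ωB97M-V/def2-TZVP.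

Next, the two ends of the path. The geometry's own level yields a reaction energy in electronic energy between the minima at the two ends of the path at B3LYP-D3(BJ)/def2-SVP in the gas phase that comes to 2.7 kcal/mol. Leave the D3 term away and you find a reaction energy in electronic energy between the minima at the two ends of the path at B3LYP/def2-SVP//B3LYP-D3(BJ)/def2-SVP in the gas phase that comes to 1.4 kcal/mol. The third level brings a reaction energy in electronic energy between the minima at the two ends of the path at M06-2X/def2-TZVP//B3LYP-D3(BJ)/def2-SVP in the gas phase that comes to 3.7 kcal/mol. From the fourth you get a reaction energy in electronic energy between the minima at the two ends of the path at ωB97M-V/def2-TZVP//B3LYP-D3(BJ)/def2-SVP in the gas phase that comes to 4.1 kcal/mol.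

Which way does each level shift the barrier against the geometry's own level? Keep the same order of levels. To begin, going from B3LYP-D3(BJ)/def2-SVP to B3LYP/def2-SVP//B3LYP-D3(BJ)/def2-SVP, in electronic energy in the gas phase, lowers the barrier, counted from the minimum at the reactant end of the path, by 1.3 kcal/mol. Then, going from B3LYP-D3(BJ)/def2-SVP to M06-2X/def2-TZVP//B3LYP-D3(BJ)/def2-SVP, in electronic energy in the gas phase, raises the barrier, counted from the minimum at the reactant end of the path, by 4.1 kcal/mol. And to close, going from B3LYP-D3(BJ)/def2-SVP to ωB97M-V/def2-TZVP//B3LYP-D3(BJ)/def2-SVP, in electronic energy in the gas phase, raises the barrier, counted from the minimum at the reactant end of the path, by 1.7 kcal/mol.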